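How high is the barrier for the silyl group to walk around this ring, and how far off was a forecast made from the structures alone?

Let us start with what the forecaster had in front of it. It could see the two structures, the bonds that change, the level and the medium. It could see no number of the calculation, neither an energy nor a distance.

Here is the step as drawn: `Clc1cccc([C:5]2=[CH:3][CH:6]=[CH:2][C@H:7]2[SiH3:8])c1>>Clc1cccc([C:5]2=[CH:7][C@H:2]([SiH3:8])[CH:6]=[CH:3]2)c1`. The step drawn here, read from left to right, is a [1,5]-sigmatropic shift of a silyl group around a cyclopentadiene ring.

Read the left side with care. Both structures hold a five-membered carbon ring bearing a chlorophenyl group. On the left, C7 carries the silyl group and is bonded to C2 and to C5, and C5 carries the chlorophenyl group. C5 is double-bonded to C3, C6 is double-bonded to C2, and a single bond joins C3 to C6. Si8-C7 breaks and Si8-C2 forms, so silicon moves to the other end of the same diene. C7-C5 rises to a double bond and C6-C3 rises to a double bond. C2-C6 drops to a single bond and C3-C5 drops to a single bond. No ring bond forms or breaks.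

From these structures the forecaster reasoned that silicon was large and polarizable enough to bridge two carbons with long, soft partial bonds. It also reasoned that the carbon skeleton would have to move only slightly. The forecaster argued that the shift should be easy on both counts. The forecaster mistakenly thought that the aryl group would conjugate with both double bonds in the product; it does so in the reactant, but in the product it is conjugated with C7-C5 and only cross-conjugated with C6-C3. The forecaster argued that this supposed conjugation in the product should lower the barrier a little, and that it should pull the transition state slightly toward the reactant side. From this the forecaster inferred a figure for the barrier. The forecaster expected silicon to bridge C7 and C2 almost symmetrically, with Si8-C7 a little shorter than Si8-C2. It expected both bonds to be stretched well beyond a normal silicon-to-carbon bond. The forecaster concluded that the transition state would be central, with the migrating group shared nearly equally between the two carbons.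

Now the calculation, one item at a time, beginning with the distances. The bond that breaks starts from an Si8-C7 distance of 1.92 Å at the reactant end of the path and reaches an Si8-C7 distance of 2.16 Å at the transition state. The forecast of 2.28 Å for Si8-C7 is 0.12 Å longer than the calculated value and counts as a hit. On the other side of the silicon, the optimised saddle point has an Si8-C2 distance of 2.14 Å. The forecast of 2.36 Å for Si8-C2 is 0.22 Å longer than the calculated value. The new bond then settles at an Si8-C2 distance of 1.92 Å at the product end of the path. Si8-C2 at the transition state, 2.14 Å, and Si8-C7, 2.16 Å, are about the same.

Distances alone leave the position on the path open, and bond orders take that question up; here charges are IAO charges and bond orders are Wiberg bond orders in the IAO basis, at B3LYP-D3(BJ)/def2-SVP. At the saddle point the calculation has Si8-C7 with a bond order of 0.42 at the transition state and Si8-C2 with a bond order of 0.44. Around the ring stand C7-C5 with a bond order of 1.30 and C6-C3 with a bond order of 1.48. Next come C2-C6 with a bond order of 1.32 and C3-C5 with a bond order of 1.37. Si8-C7 has covered 51% of the way to its product bond order, and Si8-C2 has covered 52% of the way to its product bond order. On average the two forming and breaking bonds stand at 52% of their change in bond order. On where the saddle point lies along the path, the blind forecast that the transition state would be central holds: this is a central transition state.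

Charges are worth reading in pairs, each atom at both points. The migrating silicon appears as Si8 with a charge of 0.65 e at the reactant end of the path and Si8 with a charge of 0.68 e at the transition state. The carbon it leaves appears as C7 with a charge of -0.36 e at the reactant end of the path and C7 with a charge of -0.25 e at the transition state. The carbon it reaches appears as C2 with a charge of -0.15 e at the reactant end of the path and C2 with a charge of -0.24 e at the transition state.

That leaves the height of the climb. The path has a single stage. For every energy from here on, energies are given in electronic energy at ωB97M-V/def2-TZVP//B3LYP-D3(BJ)/def2-SVP in the gas phase, unless something else is named, and a barrier is counted from the minimum at the reactant end of the path. Two continuum models make a short side question. Going from the gas phase to the SMD (solvation model based on density) continuum model of acetonitrile at B3LYP-D3(BJ)/def2-SVP, in electronic energy, moves the barrier, counted from the reactant at its lowest located minimum, by 0.3 kcal/mol, which counts as about the same. Going from the gas phase to the SMD (solvation model based on density) continuum model of toluene at B3LYP-D3(BJ)/def2-SVP, in electronic energy, moves the barrier, counted from the reactant at its lowest located minimum, by 0.2 kcal/mol, which counts as about the same. Now the functionals and basis sets. The barrier in electronic energy above the minimum at the reactant end of the path in the gas phase, always with the saddle point and the minima on both sides as optimised at B3LYP-D3(BJ)/def2-SVP, comes to 14.7 kcal/mol at B3LYP-D3(BJ)/def2-SVP, 14.3 kcal/mol at B3LYP-D3(BJ)/def2-TZVP, 12.0 kcal/mol at PBE0-D3(BJ)/def2-SVP, 11.2 kcal/mol at PBE0-D3(BJ)/def2-TZVP and 12.5 kcal/mol at ωB97M-V/def2-TZVP. The blind forecast of 13.5 kcal/mol for the barrier in electronic energy above the minimum at the reactant end of the path at ωB97M-V/def2-TZVP//B3LYP-D3(BJ)/def2-SVP in the gas phase lies 1.0 kcal/mol over the calculated value and counts as a hit.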